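Start at the reactant end of the path, with two partners and every bond still as drawn. The reaction is `CC[C:9][N:1](C)C.CC[SiH3:8]>>CC[C@H:9]([N:1](C)C)[SiH2:8]CC`. The first partner, `CC[C:9][N:1](C)C`, is the carbene: C9 carries an ethyl group and N1 and nothing else, so it has just two bonds. N1 in turn carries two methyl groups. The second partner, `CC[SiH3:8]`, is the hydrosilane: Si8 carries an ethyl group and three hydrogens, and one of those three is H8, the atom that moves. As drawn, from left to right, this step is an insertion of a singlet carbene into the Si-H bond of a hydrosilane.

Reading across the arrow, C9-Si8 forms, C9-H8 forms, and Si8-H8 breaks. So two bonds form and one breaks, all in the same step. Both new bonds end on C9, so C9 is the atom to follow; Si8 gives up H8 and takes up C9 in its place. The drawn product has C9 with four neighbours: the ethyl group, N1, Si8 and the former H8. Si8 keeps its ethyl group and its other two hydrogens, and N1 keeps its two methyl groups.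

Reading this as a synthetic chemist, I want three things from the calculation: where the top of the climb sits, how high it is, and in what sequence the bonds change. Here the level is B3LYP-D3(BJ)/def2-SVP in the gas phase, energies are told in electronic energy and a barrier is measured from the complex of the two partners, save where something else is named. By bond order is meant the Wiberg bond order in the IAO basis.

The atoms to watch are C9, Si8 and H8. In the calculation, 24% into the stretch of the path in which the bonds change, the electronic energy at B3LYP-D3(BJ)/def2-SVP in the gas phase stands at 4.0 kcal/mol above the complex of the two partners; C9-Si8 is 2.56 Å long (bond order 0.22), C9-H8 is 2.42 Å long (0.04), Si8-H8 is 1.50 Å long (0.90).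

Where does the transition state lie on this path? The transition state is reached at 72% of the stretch of the path in which the bonds change. Judged by how far the bond changes have come, the transition state is early.

How high is that climb? The calculation puts it at a 7.8 kcal/mol barrier above the complex of the two partners, in electronic energy at B3LYP-D3(BJ)/def2-SVP in the gas phase. Beside it stands an 8.7 kcal/mol barrier above the complex of the two partners, in electronic energy at ωB97M-V/def2-TZVP//B3LYP-D3(BJ)/def2-SVP in the gas phase.

The path runs in one stage. Do the three bonds change together, or one after the other? Along the path C9-Si8 changes before C9-H8, and along the path C9-Si8 changes before Si8-H8. Along the path Si8-H8 and C9-H8 change together.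

How does C9-Si8 stand against C9-H8 and Si8-H8 at the transition state? C9-Si8 is further along than C9-H8 at the transition state, and at the transition state, Si8-H8 is less advanced than C9-Si8.

The atom to watch now is H8, which has to leave Si8 for C9. In the computed path, 75% into the stretch of the path in which the bonds change, the electronic energy at B3LYP-D3(BJ)/def2-SVP in the gas phase stands at 7.7 kcal/mol above the complex of the two partners; C9-Si8 is 2.04 Å long (bond order 0.60), C9-H8 is 1.84 Å long (0.27), Si8-H8 is 1.62 Å long (0.58). At 75% of that stretch the path is not yet at its end: the energy there lies 55.0 kcal/mol above the minimum at the product end of the path. The calculation gives a reaction energy of -47.3 kcal/mol between the minima at the two ends of the path, in electronic energy at B3LYP-D3(BJ)/def2-SVP in the gas phase.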